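Let us put the reactant on the board, `N[N:3]([NH2:8])[CH2:9]C[CH:7]=[O:6]`, and read it as drawn. N3 is the middle nitrogen of a chain of three nitrogens. It carries an amino group on one side, the N8 amino group with H8 on the other, and the methylene C9 as its third substituent. From C9 one further methylene leads to the aldehyde carbon C7, which is double-bonded to O6. On the product side we have `[OH:6][CH:7]1C[CH2:9]1` and `[H]/[N:8]=[N:3]/N`. The list of changes is then plain. C9-N3 breaks and C9-C7 forms, so a three-membered carbon ring closes. N8-H8 breaks and O6-H8 forms, so the hydrogen ends on oxygen. N3-N8 rises to a double bond and C7-O6 drops to a single bond. The reacting atoms H8, N8, N3, C9, C7 and O6 make a ring of six atoms at the transition state.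

What would one expect from the drawing alone? The forecaster reasoned that an ordinary carbon-nitrogen single bond has to be given up and that a small ring has to be built from an unactivated methylene. It reasoned that the new nitrogen-nitrogen double bond would be the main compensation, so the barrier should be high. The forecaster thought that N3 should be a reasonable leaving group, so the C9-N3 bond would stretch at the start. The freed C9 was expected to attack C7, and only then should O6 be basic enough to take H8 from N8. The forecaster pictured the path as two stages through one transition state. It also expected a late transition state, one that should look like the products.

Now we walk the path. Two conventions before any number: charges are IAO charges and bond orders are Wiberg bond orders in the IAO basis, and energies are given in electronic energy at B3LYP-D3(BJ)/def2-SVP in the gas phase, unless something else is named, and a barrier is counted from the minimum at the reactant end of the path.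

We stop at a point near the start of the stretch and look at the two bonds at C9 and at the position of H8 between N8 and O6: 25% into the stretch of the path in which the bonds change, the electronic energy at B3LYP-D3(BJ)/def2-SVP in the gas phase stands at 36.3 kcal/mol above the minimum at the reactant end of the path; C9-C7 is 2.22 Å long (bond order 0.11), O6-H8 is 1.95 Å long (0.04), C9-N3 is 2.01 Å long (0.68), N8-H8 is 1.03 Å long (0.86).

Where does each bond pass its midpoint? For the departing nitrogen, C9-N3 is half changed at 44% of the stretch of the path in which the bonds change. For the ring closure, C9-C7 is half changed at 67% of that stretch. For the hydrogen, N8-H8 is half changed at 84% of that stretch, and O6-H8 is half changed at 84% of that stretch.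

On the sequence of carbon-nitrogen cleavage and hydrogen transfer, the blind forecast that C9-N3 would change before N8-H8 along the path holds: along the path N8-H8 lags behind C9-N3. The two bonds to H8 can be taken as a pair: along the path O6-H8 and N8-H8 change together.

Where is the top of the hill? In the calculation, the transition state comes at 64% of the stretch of the path in which the bonds change. The blind forecast that the transition state would be late does not hold: judged by how far the bond changes have come, the transition state is early.

How many stages does the profile have? The forecast that the path would run in two stages does not hold: the path has a single stage.

Next the height of the saddle point. The path itself has a barrier in electronic energy above the minimum at the reactant end of the path at B3LYP-D3(BJ)/def2-SVP in the gas phase that comes to 44.7 kcal/mol. A single-point energy on the same geometries yields a barrier in electronic energy above the minimum at the reactant end of the path at ωB97M-V/def2-TZVP//B3LYP-D3(BJ)/def2-SVP in the gas phase that comes to 53.9 kcal/mol. Regarding that height, the blind forecast of 48.0 kcal/mol for the barrier in electronic energy above the minimum at the reactant end of the path at B3LYP-D3(BJ)/def2-SVP in the gas phase lies 3.3 kcal/mol over the calculated value.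

What remains is the product end, where we look again at the same four bonds around C9 and H8: 99% into the stretch of the path in which the bonds change, the electronic energy at B3LYP-D3(BJ)/def2-SVP in the gas phase stands at 19.2 kcal/mol above the minimum at the reactant end of the path; C9-C7 is 1.58 Å long (bond order 0.93), O6-H8 is 1.01 Å long (0.68), C9-N3 is 2.58 Å long (0.02), N8-H8 is 1.57 Å long (0.20).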